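Start with the groups on the reacting atoms in `C[C:9](=[O:7])[C:1](C(F)F)=[C:3]=[O:10].C[C:6]#[CH:8]>>C[c:9]1[o:7][c:6](C)[cH:8][c:3](=[O:10])[c:1]1C(F)F`: a methyl group on C9, a difluoromethyl group on C1, a methyl group on C6, a hydrogen on C8. The step drawn here, read from left to right, is a [4+2] cycloaddition of an alpha-oxoketene with an alkyne to a 4H-pyran-4-one. The left-hand molecule `C[C:9](=[O:7])[C:1](=[C:3]=[O:10])C(F)F` has C1 between two carbonyl carbons: C9 is a ketone carbon, double-bonded to O7, and C3 is the central ketene carbon, double-bonded to both C1 and O10. Its partner `[CH:8]#[C:6]C` is propyne, a terminal alkyne with the triple bond between C6 and C8. On the right stands `C[c:6]1[cH:8][c:3](=[O:10])[c:1](C(F)F)[c:9](C)[o:7]1`, a six-membered ring of five carbons and one oxygen, with a carbonyl group on the ring. Two bonds form, O7-C6 and C3-C8. No link between two atoms is gone outright. As drawn, O7-C9 drops to a single bond, C1-C3 drops to a single bond, C9-C1 rises to a double bond, and the triple bond C6-C8 becomes a double bond. O7 ends up as the ring oxygen between the two methyl-bearing carbons, C9 and C6, and C8 with its hydrogen stands next to the carbonyl carbon C3. Each reaction energy is taken between the separate, relaxed molecules of the two sides; the energies are electronic, in the gas phase; the two levels differ in how the energy is computed, not in the structures: the geometries are those of B3LYP-D3(BJ)/def2-SVP. For this step the calculation gives a reaction energy of -66.6 kcal/mol at B3LYP-D3(BJ)/def2-SVP and of -58.2 kcal/mol at B3LYP-D3(BJ)/def2-TZVP: the reaction energy shifts by +8.4 kcal/mol. Among the 277 steps counted for this class, the same change of level shifts the reaction energy by +7.7 kcal/mol in the median, by +7.0 kcal/mol to +8.8 kcal/mol in eight of ten; this step, one of those counted, lies inside that span. As to a further step of the class, add 7.7 kcal/mol to its reaction energy at B3LYP-D3(BJ)/def2-SVP to estimate the one at B3LYP-D3(BJ)/def2-TZVP, give or take 1.1 kcal/mol, as far as that span reaches from the median; what the margin covers is the shift's spread among the counted steps, not the error of either level. Worked on this step, -66.6 kcal/mol plus 7.7 kcal/mol makes -58.9 kcal/mol; the calculation at B3LYP-D3(BJ)/def2-TZVP has -58.2 kcal/mol, a gap of 0.7 kcal/mol, inside the margin.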